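Look at the groups around the reacting atoms in `Cl/[CH:9]=[CH:1]/[CH:8]=[CH:2]/CCCC[CH:6]=[CH2:7]>>Cl[C@H:9]1[CH2:7][C@H:6]2CCCC[C@H:2]2[CH:8]=[CH:1]1`. A chlorine sits on C9, at one end of the unsaturated chain C9, C1, C8, C2. At the other end, C2 carries four methylene carbons that lead on to C6. C6 and C7 are the carbons of a terminal double bond, and C7 is a methylene end.

As drawn, from left to right, this step is an intramolecular Diels-Alder reaction.

Which bonds change? C2-C6 and C9-C7 form as new bonds. C8-C1 rises to a double bond, while C2-C8, C1-C9 and C6-C7 each drop to a single bond. The product as drawn has two fused six-membered rings. At the saddle point the ring fusion is cis.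

What would you forecast from the drawing alone? The forecaster reasoned that the unactivated alkene and the chlorinated diene were poor electronic partners. It expected a barrier close to that of a plain hydrocarbon case, perhaps slightly above it. The forecaster judged that the tether would have to fold to reach the cis arrangement and that this would add to the barrier. It also expected some extra cost from the chlorine on C9. The forecaster reasoned that the diene would lose its conjugation but that two pi bonds would become two sigma bonds and carry the step downhill.

So how high is the climb? To fix the terms, unless the sentence names something else, read every energy as electronic energy at ωB97M-V/def2-TZVP on geometries from B3LYP-D3(BJ)/def2-SVP in the gas phase and every barrier as measured from the reactant at its lowest located minimum. Here the calculation arrives at a barrier that comes to 25.1 kcal/mol in electronic energy above the reactant at its lowest located minimum at ωB97M-V/def2-TZVP//B3LYP-D3(BJ)/def2-SVP in the gas phase. The blind forecast of 26.0 kcal/mol for the barrier in electronic energy above the reactant at its lowest located minimum at ωB97M-V/def2-TZVP//B3LYP-D3(BJ)/def2-SVP in the gas phase was 0.9 kcal/mol too high, which counts as a hit.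

Where does the count start? So far the zero is the reactant at its lowest located minimum. The minimum at the reactant end of the path is a starting point of its own. From there you get a barrier that comes to 19.1 kcal/mol in electronic energy above the minimum at the reactant end of the path at ωB97M-V/def2-TZVP//B3LYP-D3(BJ)/def2-SVP in the gas phase.

Now keep the structures and change the method. Level after level on the same structures (the saddle point and the minima on both sides, from B3LYP-D3(BJ)/def2-SVP), the barrier in electronic energy above the reactant at its lowest located minimum in the gas phase reads 19.4 kcal/mol at B3LYP-D3(BJ)/def2-SVP, 19.7 kcal/mol at B3LYP-D3(BJ)/6-31G(d), 21.6 kcal/mol at M06-2X/6-31G(d), 20.5 kcal/mol at PBE0-D3(BJ)/def2-TZVP and 25.1 kcal/mol at ωB97M-V/def2-TZVP. Take the geometry's own level as your reference. From B3LYP-D3(BJ)/def2-SVP to B3LYP-D3(BJ)/6-31G(d)//B3LYP-D3(BJ)/def2-SVP the barrier, counted from the reactant at its lowest located minimum, moves by 0.3 kcal/mol: the two values count as about the same; both barriers are in electronic energy in the gas phase. Next, from B3LYP-D3(BJ)/def2-SVP to M06-2X/6-31G(d)//B3LYP-D3(BJ)/def2-SVP the barrier, counted from the reactant at its lowest located minimum, rises by 2.2 kcal/mol; both barriers are in electronic energy in the gas phase. And from B3LYP-D3(BJ)/def2-SVP to PBE0-D3(BJ)/def2-TZVP//B3LYP-D3(BJ)/def2-SVP the barrier, counted from the reactant at its lowest located minimum, rises by 1.1 kcal/mol; both barriers are in electronic energy in the gas phase.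

What does a surrounding medium do? Going from the gas phase to a conductor-like polarizable continuum model of acetonitrile at B3LYP-D3(BJ)/def2-SVP, in electronic energy, moves the barrier, counted from the reactant at its lowest located minimum, by 0.6 kcal/mol: the two values count as about the same, and going from the gas phase to the SMD (solvation model based on density) continuum model of acetonitrile at B3LYP-D3(BJ)/def2-SVP, in electronic energy, moves the barrier, counted from the reactant at its lowest located minimum, by 0.4 kcal/mol: the two values count as about the same. For the other medium, going from the gas phase to a conductor-like polarizable continuum model of toluene at B3LYP-D3(BJ)/def2-SVP, in electronic energy, moves the barrier, counted from the reactant at its lowest located minimum, by 0.4 kcal/mol: the two values count as about the same, and going from the gas phase to the SMD (solvation model based on density) continuum model of toluene at B3LYP-D3(BJ)/def2-SVP, in electronic energy, moves the barrier, counted from the reactant at its lowest located minimum, by 0.3 kcal/mol: the two values count as about the same.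

Where does the step lead? The path ends at a reaction energy that comes to -45.0 kcal/mol in electronic energy between the minima at the two ends of the path at ωB97M-V/def2-TZVP//B3LYP-D3(BJ)/def2-SVP in the gas phase. The geometry calculation has a reaction energy that comes to -41.6 kcal/mol in electronic energy between the minima at the two ends of the path at B3LYP-D3(BJ)/def2-SVP in the gas phase. A further count gives a reaction energy that comes to -43.4 kcal/mol in electronic energy between the reactant and the product, each at its lowest located minimum at ωB97M-V/def2-TZVP//B3LYP-D3(BJ)/def2-SVP in the gas phase. The blind forecast of -36.0 kcal/mol for the reaction energy in electronic energy between the reactant and the product, each at its lowest located minimum at ωB97M-V/def2-TZVP//B3LYP-D3(BJ)/def2-SVP in the gas phase was 7.4 kcal/mol too high.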